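Start with who sits where in `COC(=O)[C:5]#[N+:8][N-:9]C.C/[CH:6]=[CH:7]\OC(F)(F)F>>COC(=O)[C:5]1=[N:8][N:9](C)[C@H:7](OC(F)(F)F)[C@@H:6]1C`. C5 carries the ester group and N9 carries a methyl group, with N8 between them. In the other molecule C7 carries the trifluoromethoxy group, C6 carries a methyl group, and a double bond joins the two.

As drawn, from left to right, this step is a 1,3-dipolar cycloaddition of a nitrile imine to an alkene.

C5-C6 forms, N9-C7 forms, C5-N8 drops to a double bond, and C6-C7 drops to a single bond. The product is a five-membered ring.

How high should the climb be, judging from these structures alone? The forecaster reasoned that the ester group should lower the unoccupied frontier orbital of the dipole. It expected the oxygen on C7 to donate into the alkene, and it argued that the trifluoromethyl group would weaken this donation. The forecaster assumed that substitution at both reacting atoms would cost something in the approach. It judged that nitrile imines would carry small distortion penalties. For the overall energy, the forecaster reasoned that two pi bonds would become two sigma bonds in a five-membered ring. It expected an exothermic step.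

Now the calculation. For the energies, here the level is ωB97M-V/def2-TZVP//B3LYP-D3(BJ)/def2-SVP in the gas phase, energies are told in electronic energy and a barrier is measured from the separated molecules, save where something else is named. The saddle point sits at a 7.9 kcal/mol barrier at ωB97M-V/def2-TZVP//B3LYP-D3(BJ)/def2-SVP in the gas phase, in electronic energy, above the separated molecules. The blind forecast of 11.0 kcal/mol for the barrier in electronic energy above the separated molecules at ωB97M-V/def2-TZVP//B3LYP-D3(BJ)/def2-SVP in the gas phase came out 3.1 kcal/mol too high.

Next on the ladder is an 8.8 kcal/mol barrier at ωB97M-V/def2-TZVP//B3LYP-D3(BJ)/def2-SVP in the gas phase, in electronic energy with zero-point energy, above the separated molecules. The enthalpy rung shows an 8.3 kcal/mol barrier at ωB97M-V/def2-TZVP//B3LYP-D3(BJ)/def2-SVP in the gas phase, in enthalpy, above the separated molecules. Free energy stands at a 22.0 kcal/mol barrier at ωB97M-V/def2-TZVP//B3LYP-D3(BJ)/def2-SVP in the gas phase, in free energy (harmonic, 1 atm), above the separated molecules. The low-mode treatment gives a 22.8 kcal/mol barrier at ωB97M-V/def2-TZVP//B3LYP-D3(BJ)/def2-SVP in the gas phase, in free energy (low modes after Grimme, 1 atm), above the separated molecules.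

The standard state of a free energy for dissolved molecules is the reference concentration at which each species is counted, a fixed amount per volume in place of a fixed pressure. On that footing the harmonic treatment gives a 20.1 kcal/mol barrier at ωB97M-V/def2-TZVP//B3LYP-D3(BJ)/def2-SVP in the gas phase, in free energy (harmonic, 1 M), above the separated molecules. The low-mode version stands at a 20.9 kcal/mol barrier at ωB97M-V/def2-TZVP//B3LYP-D3(BJ)/def2-SVP in the gas phase, in free energy (low modes after Grimme, 1 M), above the separated molecules.

Now where the step leads. The path closes with a reaction energy of -62.6 kcal/mol at B3LYP-D3(BJ)/def2-SVP in the gas phase, in electronic energy, between the minima at the two ends of the path. Its ends also show a reaction energy of -69.5 kcal/mol at ωB97M-V/def2-TZVP//B3LYP-D3(BJ)/def2-SVP in the gas phase, in electronic energy, between the minima at the two ends of the path. The relaxed molecules show a reaction energy of -75.7 kcal/mol at ωB97M-V/def2-TZVP//B3LYP-D3(BJ)/def2-SVP in the gas phase, in electronic energy, between the separate, relaxed molecules of the two sides. The blind forecast of -47.0 kcal/mol for the reaction energy in electronic energy between the separate, relaxed molecules of the two sides at ωB97M-V/def2-TZVP//B3LYP-D3(BJ)/def2-SVP in the gas phase came out 28.7 kcal/mol too high.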